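`FC(F)(F)c1ccc([C:2]2=[CH:8][C@H:4]3O[C@@H:7]2[CH:5]=[CH:6]3)cc1`

A: First thought on seeing the structures: the forecaster pictured a bicyclic core with an oxygen bridge spanning C4 and C7.

B: Draw the step for me.

A: `FC(F)(F)c1ccc([C:2]2=[CH:8][C@H:4]3O[C@@H:7]2[CH:5]=[CH:6]3)cc1>>FC(F)(F)c1ccc(-[c:2]2[cH:8][cH:4]o[cH:7]2)cc1.[CH:6]#[CH:5]`

B: Read it off, atom by atom.

A: The oxygen links C4 and C7. C2 and C8 share one double bond, and C5 and C6 share the other. C2 also carries an aryl ring bearing a trifluoromethyl group.

B: Which bonds go?

A: C4-C6 and C7-C5 break. C5 and C6 leave as the alkyne, while C2, C8, C4, C7 and the oxygen remain as a five-membered ring. The step drawn here, read from left to right, is a retro-Diels-Alder loss of an alkyne from a 7-oxanorbornadiene to a furan.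

B: What did the forecaster make of the height of the barrier?

A: The forecaster reasoned that the new furan ring would supply the driving force. It argued that furan would offer only a limited gain and that the unsubstituted alkyne would be a high-energy fragment. It expected the emerging furan ring to stabilise the saddle point. It judged that the barrier would stay below that of a plain bicyclic diene with no furan to form.

B: And the groups on the reacting atoms?

A: The forecaster thought they would do little. It expected the aryl group on C2 to help the saddle point slightly through delocalisation. The trifluoromethyl group should act only as a weak perturbation on that ring.

B: Would the two halves of the molecule behave alike?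

A: The forecaster reasoned that the aryl group would make them slightly unequal and that C7-C5 would stretch slightly less than C4-C6. Both bonds should stretch past a normal single bond and still keep partial bonding. The forecaster pictured a saddle point lying roughly midway along the path.

B: How high does the calculation put the climb?

A: Energies are given in electronic energy at ωB97M-V/def2-TZVP//B3LYP-D3(BJ)/def2-SVP in the gas phase, unless something else is named, and a barrier is counted from the minimum at the reactant end of the path. With the saddle point and the minima on both sides kept as optimised at B3LYP-D3(BJ)/def2-SVP, the barrier in electronic energy above the minimum at the reactant end of the path in the gas phase comes to 36.8 kcal/mol at B3LYP-D3(BJ)/def2-SVP, 39.1 kcal/mol at B3LYP/6-31G(d), 38.9 kcal/mol at B3LYP-D3(BJ)/6-31G(d), 38.4 kcal/mol at M06-2X/6-311+G(d,p) and 41.6 kcal/mol at ωB97M-V/def2-TZVP. The blind forecast of 32.0 kcal/mol for the barrier in electronic energy above the minimum at the reactant end of the path at ωB97M-V/def2-TZVP//B3LYP-D3(BJ)/def2-SVP in the gas phase came out 9.6 kcal/mol too low.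

B: And the balance between the two ends?

A: The computed step has a reaction energy of 13.3 kcal/mol in electronic energy between the minima at the two ends of the path at ωB97M-V/def2-TZVP//B3LYP-D3(BJ)/def2-SVP in the gas phase.

B: Now the geometry. Where do the two breaking bonds start?

A: The optimised reactant has C4-C6 at 1.55 Å at the reactant end of the path and C7-C5 at 1.55 Å.

B: And at the top of the climb?

A: The calculation has C4-C6 at 2.23 Å at the transition state. The forecast of 2.22 Å for C4-C6 came out 0.01 Å too short, which counts as a hit. The other bond appears as C7-C5 at 2.09 Å. The forecast of 2.18 Å for C7-C5 came out 0.09 Å too long, which counts as a hit.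

B: What about the bonding at that point?

A: For the bonding, bond orders are Wiberg bond orders in the IAO basis and charges are IAO charges, at B3LYP-D3(BJ)/def2-SVP. The computed structure carries a bond order of 0.36 for C4-C6 at the transition state and a bond order of 0.42 for C7-C5. Around the ring stand a bond order of 1.34 for C4-C8, a bond order of 1.47 for C8-C2 and a bond order of 1.25 for C2-C7. The departing unit has a bond order of 2.49 for C5-C6.

B: Do the departing carbons carry any charge?

A: The reactant has a charge of -0.16 e on C5 at the reactant end of the path and a charge of -0.15 e on C6. The saddle point of the path then has a charge of -0.21 e on C5 at the transition state and a charge of -0.22 e on C6.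

B: How far have the breaking bonds come?

A: C4-C6 has made 63% of its change in bond order, and C7-C5 has made 57% of its change in bond order. The two breaking bonds have made 60% of their change in bond order on average. The same structure has a synchronicity of 0.95 at the transition state. Along the path the bonds change in one stage. As to its place on the path, the blind forecast that the transition state would be central holds: the saddle point is central.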